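`CCC(=O)[N-:5][N+:1](C)=[CH2:4].CS[C:8]#[CH:7]>>CCC(=O)[N:5]1[N:1](C)[CH2:4][CH:7]=[C:8]1SC`

`CCC(=O)[N-:5][N+:1](C)=[CH2:4].C[C:8]#[CH:7]>>CCC(=O)[N:5]1[N:1](C)[CH2:4][CH:7]=[C:8]1C`

One class holds both reactions shown: taken from left to right as drawn, either one is a 1,3-dipolar cycloaddition of an azomethine imine to an alkyne.

The single change between the two reactions is the group on C8: the methylthio member carries a methylthio group there, and the methyl member carries a methyl group. The left-hand side of each reaction holds two separate molecules. One is the same azomethine imine in both members, with a negative formal charge on N5, a positive formal charge on N1, and a double bond from N1 to the methylene carbon C4. The other is an alkyne with a triple bond between C7 and C8; C7 carries a hydrogen. The right-hand side of each reaction holds one molecule with a five-membered ring and no formal charges. That ring runs through N5, N1, C4, C7 and C8. The right-hand side has two bonds that the left-hand side lacks: C4-C7 and N5-C8 form. No pair of atoms loses its bond entirely: C4-N1 drops to a single bond, and C7-C8 drops to a double bond. The changed group sits directly on C8, an atom whose bonds change, on both sides: on an alkyne carbon on the left, and on the ring carbon bonded to N5 on the right.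

The same structures, optimised at B3LYP-D3(BJ)/def2-SVP, are used for both kinds of energy, and the harmonic frequencies come from that level; lower means more negative or less positive, and a lower member is named only where the two differ by more than 1.0 kcal/mol; neither the level nor the medium changes: each number is a reaction energy at B3LYP-D3(BJ)/def2-SVP in the gas phase; right-hand side less left-hand side, taken between the separate, relaxed molecules of the two sides: that is either member's reaction energy; the conditions behind a free energy are an ideal gas at 1 atm for each molecule, and 298.15 K; where two molecules become one, the free motion of two is traded for vibration in one, and the entropy so lost puts the reaction energy in free energy above the electronic one.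

For the reaction energy in electronic energy the calculation returns -63.9 kcal/mol for the methylthio member and -64.2 kcal/mol for the methyl member: too close to call, the difference being 0.3 kcal/mol.

In free energy the reaction energy of the methylthio member is -45.4 kcal/mol and that of the methyl member -46.7 kcal/mol; the difference comes to 1.3 kcal/mol, and the lower value belongs to the methyl member.

Subtracting the methylthio member's reaction energy from the methyl member's gives the energy of a formal exchange: the methyl member's reaction forwards, the methylthio member's backwards.

The methylthio member's reaction energy shifts by +18.5 kcal/mol between electronic energy and free energy; the methyl member's shifts by +17.5 kcal/mol: the difference goes from -0.3 kcal/mol to -1.3 kcal/mol, a change of 1.0 kcal/mol.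

For 263 counted pairs from 257 reactions of the class, one reaction energy shifts by 18.0 kcal/mol and a pair's difference by 0.5 kcal/mol (median sizes); in eight pairs out of ten the difference changes by 1.0 kcal/mol at most; a lower member can be named in electronic energy in 197 pairs: in free energy the same member is lower in 194, the other in none, and the call is too close in 3; this pair was itself counted for the class.

If a pair is a new one of this class, take the difference as it stands in electronic energy and use that value in free energy: eight pairs out of ten stay within 1.0 kcal/mol; in 194 of the 197 ranked pairs the lower member stays the same; for a single reaction energy the median shift is 18.0 kcal/mol: at least twice a difference's 0.5 kcal/mol; the counts compare one setting with the other and give no verdict on the harmonic treatment.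

This pair: a change of 1.0 kcal/mol in the difference, within the 1.0 kcal/mol that covers eight pairs in ten; in electronic energy no lower member can be named, while in free energy the methyl member lies lower.

How often such an estimate holds was counted on some computed cases of the class; for further cases it may hold less often.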